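`[H]/[N:2]=[C:7](\C)[CH:5]=[C:9]=[NH:4]`

The bond to be made is N2-N4, and none has to be broken outright. In `[H]/[N:2]=[C:7](\C)[CH:5]=[C:9]=[NH:4]` the imine nitrogen N2 sits at one end of the chain and the terminal nitrogen N4 at the other end, with C7, C5 and C9 between them. Joining the two ends closes a ring, and the reacting atoms form a ring of five atoms at the transition state. As drawn, the ring product `C[c:7]1[nH:2][nH+:4][c-:9][cH:5]1` carries a positive formal charge on N4 and a negative one on C9.

The second reaction is the same ring closure of `[H]/[N:2]=[C:7](\O)[CH:5]=[C:9]=[NH:4]` to `O[c:7]1[nH:2][nH+:4][c-:9][cH:5]1`. The one change is the group on C7: a methyl group in one member, a hydroxy group in the other. C7 itself takes no part in the new bond. It is the direct neighbour of N2, the atom that receives the new bond, and it stands in the ring that closes.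

What does this swap next to N2 do to the height of the barrier? How far has the nitrogen-nitrogen bond come at each saddle point? And where does each ring closure end in energy?

A word on conventions before any energy: barriers are counted from the minimum at the reactant end of the path; unless something else is named they are given in electronic energy, in the gas phase, at ωB97M-V/def2-TZVP//B3LYP-D3(BJ)/def2-SVP. For the pair, the calculation finds that from the methyl member to the hydroxy member the barrier in electronic energy above the minimum at the reactant end of the path at ωB97M-V/def2-TZVP//B3LYP-D3(BJ)/def2-SVP in the gas phase goes up by 7.6 kcal/mol, from 39.3 kcal/mol to 46.9 kcal/mol.

Now the transition states, one member beside the other. For what comes next, bond orders are Wiberg bond orders in the IAO basis, at B3LYP-D3(BJ)/def2-SVP. The group stands on C7, and C7 is bonded to N2. The bond to ask about is N2-N4, the only one that is new. In the two computed saddle points, the share of its change in bond order that N2-N4 has made at the transition state of the methyl member, 50%, is smaller than that at the transition state of the hydroxy member, 57%. As for the place of the saddle point along the path, the transition state is central in both members.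

What remains is the end of the step, the charged ring as drawn above. At the product end, the reaction energy in electronic energy between the minima at the two ends of the path at ωB97M-V/def2-TZVP//B3LYP-D3(BJ)/def2-SVP in the gas phase for the methyl member, 22.6 kcal/mol, is lower than that for the hydroxy member, 33.8 kcal/mol.

The geometries come from a method of their own, and the barriers can be read there as well. There the methyl member has a 35.1 kcal/mol barrier in electronic energy above the minimum at the reactant end of the path at B3LYP-D3(BJ)/def2-SVP in the gas phase for the methyl member. The hydroxy member has a 43.6 kcal/mol barrier in electronic energy above the minimum at the reactant end of the path at B3LYP-D3(BJ)/def2-SVP in the gas phase for the hydroxy member.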